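Look first at what is drawn in `CO[C:3]1=[CH:6][C:4](=O)[C@@H:9]1C1CC1`. You have a four-membered ring made of C3, C6, C4 and C9. C3 carries a methoxy group and is joined by a double bond to C6, which carries one hydrogen. C4 is a carbonyl carbon, bonded to both C6 and C9. C9 is the saturated ring carbon, and it carries the cyclopropyl group and the one stereocentre of the molecule. The E-alkene path starts from `COC1=CC(=O)[C@H]1C1CC1`, the same molecule drawn as its mirror image. The hand drawn is arbitrary: either enantiomer can take either this path or the Z-alkene path.

What happens to these atoms? Written out, the Z-alkene path is `CO[C:3]1=[CH:6][C:4](=O)[C@@H:9]1C1CC1>>CO/[C:3]([CH:6]=[C:4]=O)=[CH:9]\C1CC1`. C4-C9 breaks and the ring opens. C3-C9 rises to a double bond, C4-C6 rises to a double bond, and C6-C3 drops to a single bond. The E-alkene path changes the very same bonds. Where, then, is the fork? It lies in the geometry of the new alkene: `CO/C(C=C=O)=C\C1CC1` on the Z-alkene path, `CO/C(C=C=O)=C/C1CC1` on the E-alkene path.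

What might you expect from these structures alone? The forecaster reasoned that the opening would be conrotatory and that the one choice would be the turn of the cyclopropyl group at C9. The forecaster pictured an outward turn on the Z-alkene path and an inward turn on the E-alkene path. The forecaster thought that the cyclopropyl group would act as a donor through its bent bonds. An inward turn should press its filled orbitals against the filled pi system as it forms, and an outward turn should let them overlap with the empty orbital of the breaking bond. An inward turn should also drive the ring toward the carbonyl oxygen and the emerging ketene unit. The forecaster expected that the Z-alkene path would have the lower barrier, and it guessed a size for the gap.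

Now to the calculation. Barriers are counted from the reactant at its lowest located minimum; unless something else is named they are given in electronic energy, in the gas phase, at ωB97M-V/def2-TZVP//B3LYP-D3(BJ)/def2-SVP. The blind forecast that the Z-alkene path would have the lower barrier holds: the barrier in electronic energy above the reactant at its lowest located minimum at ωB97M-V/def2-TZVP//B3LYP-D3(BJ)/def2-SVP in the gas phase on the Z-alkene path, 27.5 kcal/mol, is lower than that on the E-alkene path, 31.1 kcal/mol. Next, the size of the gap. The blind forecast of 5.0 kcal/mol for the gap by which the Z-alkene path would lie below the other, both barriers taken in electronic energy above the reactant at its lowest located minimum at ωB97M-V/def2-TZVP//B3LYP-D3(BJ)/def2-SVP in the gas phase, came out 1.4 kcal/mol too large, which counts as a hit.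

How do the two paths stand side by side? The barrier in electronic energy above the reactant at its lowest located minimum at ωB97M-V/def2-TZVP//B3LYP-D3(BJ)/def2-SVP in the gas phase of the E-alkene path lies 3.6 kcal/mol above that of the Z-alkene path, and the Z-alkene path is favoured over the E-alkene path, of the paths computed.

Now look inside the two transition states. The charges are IAO charges and the bond orders are of Wiberg's kind, in the IAO basis, at B3LYP-D3(BJ)/def2-SVP. How far has C4-C9 come on each path, and what do C4 and C9 carry? The two paths are about the same in the share of its change in bond order that C4-C9 has made, the charge on C4 and the charge on C9, all at the transition state.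

Here is a second pair of barriers. The barrier in electronic energy above the reactant at its lowest located minimum at B3LYP-D3(BJ)/def2-SVP in the gas phase on the Z-alkene path, 23.8 kcal/mol, is lower than that on the E-alkene path, 27.8 kcal/mol.

And what about the two products? The reaction energy in electronic energy between the separate, relaxed molecules of the two sides at ωB97M-V/def2-TZVP//B3LYP-D3(BJ)/def2-SVP in the gas phase on the E-alkene path, 4.4 kcal/mol, is lower than that on the Z-alkene path, 7.5 kcal/mol.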